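`CO[C:4]([CH:3]=[CH2:2])=[CH2:1].COC(=O)[CH:9]=[CH2:5]`

What did the forecaster think on first seeing the two structures? The forecaster pictured a single ring-closing event in which both new carbon-carbon bonds would be made in one transition state. You can read the bookkeeping off the drawings yourself. One molecule is a four-carbon chain, C1, C4, C3, C2, with a methoxy group on C4; the other is an alkene, C5 and C9, with the methyl ester group on C9. C2-C5 forms and C1-C9 forms, and the product is a six-membered ring.

Now the reasoning. The forecaster argued that the methoxy group should push electron density toward C1, and that the ester group should make C5 the carbon readiest to accept it. The forecaster reasoned that this path would leave those two ends unpaired, and it reasoned that this should add to the cost. The forecaster thought that bringing two free molecules into one would already be costly in free energy, and the barrier was guessed on that footing. The forecaster expected C5 to take up density readily, so it thought that C2-C5 should be the shorter of the two new contacts. For the place of the saddle point the forecaster weighed an energy-releasing ring closure against the climb it expected, and it concluded that the geometry should be central.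

That is the whole of the forecast, and from here on you get the calculation. Names before anything else: partner A is `[CH2:2]=[CH:3][C:4](=[CH2:1])OC`, which bears C1, C2, C3 and C4, and partner B is `[CH2:5]=[CH:9]C(=O)OC`, which bears C5 and C9. The saddle point is exo, with the ester s-cis, and its reacting atoms make a ring of six. As for the course of the reaction, the path has a single stage.

How close have the carbons come? The optimised saddle point has C2-C5 measuring 2.08 Å at the transition state. On that distance, the forecast of 2.18 Å for C2-C5 was 0.10 Å too long, which counts as a hit. Turn to the other contact and you find C1-C9 measuring 2.41 Å. The forecast of 2.32 Å for C1-C9 was 0.09 Å too short, which counts as a hit.

How far along is the bonding? A word on the yardstick: the bond orders are of Wiberg's kind, in the IAO basis, at B3LYP-D3(BJ)/def2-SVP. By that yardstick, C2-C5 has covered 45% of the way to its product bond order at the transition state, and C1-C9 has covered 29% of the way to its product bond order. Across the pair, the two forming bonds have made 37% of their change in bond order on average. Where does that place the saddle point on the way from reactants to product? Here is the answer: the blind forecast that the transition state would be central does not hold: the saddle point is early.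

What does it cost to get there? You need a convention for the energies: unless something else is named, an energy here is a free energy (harmonic, 1 atm) at ωB97X-D/def2-TZVP on geometries from B3LYP-D3(BJ)/def2-SVP in the gas phase, and a barrier is counted from the separated molecules. Splitting the electronic climb into its parts, the 19.7 kcal/mol of electronic energy to distort partner A, the 9.9 kcal/mol of electronic energy to distort partner B and the electronic interaction energy of -16.7 kcal/mol between them add up to the barrier of 12.9 kcal/mol in electronic energy above the separated molecules at B3LYP-D3(BJ)/def2-SVP in the gas phase. The ring closure itself comes with a reaction energy in free energy (harmonic, 1 atm) between the separate, relaxed molecules of the two sides at ωB97X-D/def2-TZVP//B3LYP-D3(BJ)/def2-SVP in the gas phase that comes to -27.3 kcal/mol. How high is the climb in free energy? The computed profile has a barrier in free energy (harmonic, 1 atm) above the separated molecules at ωB97X-D/def2-TZVP//B3LYP-D3(BJ)/def2-SVP in the gas phase that comes to 34.7 kcal/mol. Set against this height, the blind forecast of 30.0 kcal/mol for the barrier in free energy (harmonic, 1 atm) above the separated molecules at ωB97X-D/def2-TZVP//B3LYP-D3(BJ)/def2-SVP in the gas phase was 4.7 kcal/mol too low.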